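`C/[N+:5]([CH2-:8])=[CH:1]/C#N.CS(=O)(=O)/[CH:7]=[CH:2]/C>>CS(=O)(=O)[C@@H:7]1[C@@H:1](C#N)[N:5](C)[CH2:8][C@H:2]1C`

`C/[N+:5]([CH2-:8])=[CH:1]/C#N.C/[CH:2]=[CH:7]/[N+](=O)[O-]>>C[N:5]1[CH2:8][C@@H:2](C)[C@H:7]([N+](=O)[O-])[C@H:1]1C#N`

One class holds both reactions shown: taken from left to right as drawn, either one is a 1,3-dipolar cycloaddition of an azomethine ylide to an alkene.

Same in both: the left-hand side holds the azomethine ylide, with N5 carrying a methyl group and standing between C1, which carries the cyano group, and the methylene end C8. The partner in the methylsulfonyl member is an alkene with a methylsulfonyl group on C7 and a methyl group on C2. The partner in the nitro member has a nitro group on C7 and a methyl group on C2. The right-hand side of each member is a single molecule, a saturated five-membered ring with one nitrogen in it. Its ring path runs N5, C1, C7, C2, C8 and back to N5. Two bonds form: C1-C7 and C8-C2. C7-C2 drops to a single bond. The ylide's carbon-nitrogen double bond is a single bond on the right-hand side, and the formal charges on N5 and C8 are gone. The group that changes is the one on C7: methylsulfonyl, attached through sulfur, or nitro, attached through nitrogen. On the left-hand side it sits directly on an alkene carbon whose bonds change. On the right-hand side it sits on that same atom, now a ring carbon carrying the new C1-C7 bond.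

Two reaction energies within 1.0 kcal/mol of each other are too close to call; otherwise the more negative one is named as the lower; reactants and products keep the structures optimised at B3LYP-D3(BJ)/def2-SVP, at whichever level their energy is computed; gas phase and electronic energy are common to the four reaction energies; either member's reaction energy is a difference between the separate, relaxed molecules of the two sides: right-hand side less left-hand side.

At B3LYP-D3(BJ)/def2-SVP the methylsulfonyl member shows a reaction energy of -60.6 kcal/mol, the nitro member one of -55.9 kcal/mol; the difference comes to 4.7 kcal/mol, and the lower value belongs to the methylsulfonyl member.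

Taken at B3LYP-D3(BJ)/def2-TZVP, the reaction energy is -51.5 kcal/mol in the methylsulfonyl member's case and -48.3 kcal/mol in the nitro member's; the methylsulfonyl member's reaction energy is the lower of the two, by 3.2 kcal/mol.

On paper, the nitro member's reaction forwards and the methylsulfonyl member's backwards add up to an exchange, whose energy is the nitro member's reaction energy less the methylsulfonyl member's.

On going from B3LYP-D3(BJ)/def2-SVP to B3LYP-D3(BJ)/def2-TZVP the reaction energy of the methylsulfonyl member shifts by +9.1 kcal/mol, the one of the nitro member by +7.6 kcal/mol; the difference between the two changes by 1.5 kcal/mol, from +4.7 kcal/mol to +3.2 kcal/mol.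

From 487 reactions of this class 603 pairs were formed and counted: one reaction energy shifts by 6.9 kcal/mol and a pair's difference by 0.5 kcal/mol (median sizes); in eight pairs out of ten the difference changes by 1.1 kcal/mol at most; a lower member is named at B3LYP-D3(BJ)/def2-SVP in 488 pairs; at B3LYP-D3(BJ)/def2-TZVP that member stays lower in 441, gives way in none, and the call is too close in 47; this pair is one of the pairs counted for the class.

If a pair is a new one of this class, estimate the difference at B3LYP-D3(BJ)/def2-TZVP by the one at B3LYP-D3(BJ)/def2-SVP; eight times out of ten the two lie within 1.1 kcal/mol; in 441 of the 488 ranked pairs the lower member stays the same; for a single reaction energy the median shift is 6.9 kcal/mol: at least twice a difference's 0.5 kcal/mol; what is measured is the change of level, not the error of either level.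

For this pair the rule is off by 1.5 kcal/mol, a miss outside the 1.1 kcal/mol that covers eight pairs in ten; at B3LYP-D3(BJ)/def2-SVP as at B3LYP-D3(BJ)/def2-TZVP, the lower reaction energy belongs to the methylsulfonyl member.

How often such an estimate holds was counted on some computed cases of the class; for further cases it may hold less often.

With the geometries unchanged, a better level, ωB97M-V/def2-TZVP, gives reaction energies of -64.6 kcal/mol for the methylsulfonyl member and -62.6 kcal/mol for the nitro member.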